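Right. I begin at the reactant end of the path, with the structure as drawn: `Cc1ccc([N:7]([C:8](C)=[O:3])[SiH3:6])cc1`. I read it atom by atom. The ring has six carbons and carries a methyl group. N7 is bonded to that ring, to C8 and to Si6. Si6 carries three hydrogens. C8 carries a methyl group and is double-bonded to O3. On this side O3 is bonded to C8 alone.

Now the other end: `Cc1ccc(/[N:7]=[C:8](\C)[O:3][SiH3:6])cc1`. Here Si6 is bonded to O3. N7 is double-bonded to C8, and C8 keeps its methyl group. N7 is now bonded to the ring and to C8 alone. Si6 keeps its three hydrogens. The ring and its methyl group are the same on both sides. C8 stays bonded to both N7 and O3, so that chain of three atoms stays in one piece.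

As drawn, from left to right, this step is a 1,3-shift of a silyl group from nitrogen to oxygen.

I write down what the drawings demand. Si6-O3 forms. Si6-N7 breaks. N7-C8 rises to a double bond. C8-O3 drops to a single bond. Two things stay open: how high the path climbs, and where its top lies. I settle my terms now. Unless something else is named, an energy here is an electronic energy at B3LYP-D3(BJ)/def2-SVP in the gas phase, and a barrier is counted from the minimum at the reactant end of the path. Bond orders are Wiberg bond orders in the IAO basis and charges are IAO charges.

I take Si6-O3 and Si6-N7 as the two bonds to watch. Si6 is the atom that changes partner. For these two bonds, at 2% of the stretch of the path in which the bonds change the electronic energy at B3LYP-D3(BJ)/def2-SVP in the gas phase is 2.0 kcal/mol above the minimum at the reactant end of the path, with Si6-O3 at 2.48 Å (bond order 0.11), Si6-N7 at 1.82 Å (0.76).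

I keep my eye on Si6. Where does the transition state lie? The transition state lies at 45% of the stretch of the path in which the bonds change. How far have the bond changes come there? Judged by how far the bond changes have come at the transition state, 52% on average (under 40% early, over 60% late), the transition state is central; the per cent of the stretch says where it lies on the way, which is another measure. The path runs in one stage. How high is that transition state? The climb comes out as a barrier of 12.5 kcal/mol in electronic energy above the minimum at the reactant end of the path at B3LYP-D3(BJ)/def2-SVP in the gas phase. Right beside it I put a barrier of 10.8 kcal/mol in electronic energy above the minimum at the reactant end of the path at ωB97M-V/def2-TZVP//B3LYP-D3(BJ)/def2-SVP in the gas phase.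

I go back to O3 and N7 and their distances to Si6. Next, at 100% of the stretch of the path in which the bonds change the electronic energy at B3LYP-D3(BJ)/def2-SVP in the gas phase is 4.9 kcal/mol above the minimum at the reactant end of the path, with Si6-O3 at 1.74 Å (bond order 0.70), Si6-N7 at 2.56 Å (0.12). The step as a whole carries a reaction energy of 3.4 kcal/mol in electronic energy between the minima at the two ends of the path at B3LYP-D3(BJ)/def2-SVP in the gas phase.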